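Start with what sits on the reacting atoms in `[CH:7]#[N+:8][NH-:2].CCO[C:4]#[CH:6]>>CCO[c:4]1[cH:7][n:8][nH:2][cH:6]1`. The step drawn here, read from left to right, is a 1,3-dipolar cycloaddition of a nitrile imine to an alkyne.

The left-hand molecule, `[CH:7]#[N+:8][NH-:2]`, is a chain of three heavy atoms, C7, N8 and N2, and its only substituents are two hydrogens: one on C7 and one on N2. C7 is joined to N8 by a triple bond. N8 stands in the middle, bears the formal positive charge and carries no hydrogen. N2 bears the formal negative charge, so the molecule is neutral overall. The partner, `[CH:6]#[C:4]OCC`, is ethoxyacetylene. Its two alkyne carbons carry different groups: C4 holds the oxygen of the ethoxy group, and C6 holds a hydrogen. The ethyl part of that group stands one atom away from C4 and takes part in no bond change as drawn.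

Joining the two molecules takes two new bonds. C7-C4 forms between the carbon end of the left-hand molecule and the alkyne carbon with the ethoxy group. N2-C6 forms between the nitrogen end and the alkyne carbon with the hydrogen. N8 gains no new partner, no bond breaks as drawn, and every hydrogen stays on its atom. C7-N8 and C4-C6 are triple bonds on the left; on the right each is a ring bond and no longer triple.

The product, `CCO[c:4]1[cH:7][n:8][nH:2][cH:6]1`, has a new five-membered ring of three carbons and two nitrogens. In that ring C4 bears the ethoxy group, C6 and C7 each bear a hydrogen, N2 bears its hydrogen and N8 bears none. The two formal charges are gone.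

Gas phase, electronic energies, barriers from the separated molecules; the geometries come from B3LYP-D3(BJ)/def2-SVP. From B3LYP-D3(BJ)/def2-SVP to B3LYP-D3(BJ)/def2-TZVP this step's barrier goes from 7.3 kcal/mol to 9.1 kcal/mol: by +1.8 kcal/mol. That move has a median of +2.5 kcal/mol in its class (103 steps computed alike) and runs from +2.0 kcal/mol to +3.6 kcal/mol in eight of ten: this step lies under the lower end of that span. For a next step of this class computed alike: add the class's median to the barrier at B3LYP-D3(BJ)/def2-SVP and allow for 1.1 kcal/mol: in eight of ten or more of these steps the sum lay that near the barrier at B3LYP-D3(BJ)/def2-TZVP. On this step itself 7.3 kcal/mol with the median added gives 9.8 kcal/mol, 0.7 kcal/mol from the 9.1 kcal/mol at B3LYP-D3(BJ)/def2-TZVP: within that allowance; the allowance is the longer of the span's two sides, so a step beyond the span's nearer end can still lie within the allowance; without the median added the miss is 1.8 kcal/mol; this step is itself among the 103 steps counted.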